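How high is the barrier to turning about the central bond in each of these molecules? The source of both energies and geometries is OrbMol v2, which is a neural network potential. A sound answer starts from the drawings, reading each one for what stands on its axis and then for what stands beside it. Each shows a rotation about the bond linking two aromatic rings, through the plane.

Take `s1ncnc1NS(c1cc(C#N)c(O[c:8]2cc(c([cH:2][c:5]2-[c:1]2[cH:3]n[nH][c:7]2[CH3:6])Cl)F)cc1)(=O)=O`, case A. Its axis joins a pyrazole ring, through C1, to a benzene ring, through C5, and that benzene ring also carries fluorine and chlorine. The ether on C8 leads to a second benzene ring, which bears a nitrile and a sulfonamide whose nitrogen is attached to a thiadiazole. Of the four atoms beside the axis of case A, C3 bears a hydrogen, C7 bears a methyl group, C2 bears a hydrogen and C8 bears an ether oxygen. Going through the plane brings C7 of case A past C2 and C3 past C8. Where C7 of case A passes C2, the nearest approach is H6···H2 at 2.16 Å. The twist about C1-C5 of case A moves from about 70° through 16° at the saddle point to about 45°.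

Next comes `C1(N(CC)c2c(c[c:16]([CH3:11])[c:12]([cH:9]2)-[c:13]2[c:15](ccc([cH:10]2)C#CC(=O)O)OC(F)(F)F)C(C)(C)C1)=O`, case B. Here C12 lies on the benzene ring of a fused lactam, with an ethyl group on the lactam nitrogen and a pair of methyl groups on a single ring carbon. C13 lies on a benzene ring that also carries an alkyne chain ending in a carboxylic acid, and the ether on C15 ends in a trifluoromethyl group. Next to the axis of case B, C16 bears a methyl group, C9 bears a hydrogen, C15 bears an ether oxygen and C10 bears a hydrogen. Going through the plane brings C16 of case B past C10 and C9 past C15. At the transition state, where C16 of case B meets C10, H11···H10 is down to 1.89 Å. At the start the twist about C12-C13 of case B is about 60°, at the transition state 3°, at the end about 70°.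

Last comes `[cH:18]1[c:20]([c:19](C)cc2c1nc(N)nc2N)-[c:22]1[c:24](ccc2[nH]cc[c:21]12)[O:23]CC`, case C. Here C22 belongs to an indole and C20 to a quinazoline with amino groups on its pyrimidine ring, and an ethyl group sits on O23. Around C22-C20 of case C, C24 bears an ether oxygen, C21 belongs to a fused ring, C19 bears a methyl group and C18 bears a hydrogen. Going through the plane brings C24 of case C past C18 and C21 past C19. Where C24 of case C passes C18, the nearest approach is O23···H18 at 1.98 Å. At the start the angle between the two ring planes of case C is about 65°, at the transition state 9°, at the end about 80°. The group joined through O23-C24 of case C turns as well. The molecules differ in more than the groups beside the axis.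

How do the barriers rank? The zero is the starting form, with gas-phase electronic energy. The calculation yields a barrier of 8.1 kcal/mol for case A. Each barrier comes from one starting conformer only. The same treatment finds a saddle point 13.3 kcal/mol above the start for case B, and it finds a saddle point 33.1 kcal/mol above the start for case C. End minus start of case A comes to 0.4 kcal/mol, and the two count as level. The end of case B lies at 0.6 kcal/mol against the start, which counts as level. The step of case C ends 1.1 kcal/mol above its start. A single saddle point was computed per molecule, and more may exist. One remark on the method completes the account. The potential imitates ωB97M-V in def2-TZVPD. The ranking can now be stated. From the lowest barrier to the highest the order is case A, case B, case C.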